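The groups at the reacting atoms can be read straight from the drawing of this step: `C=[C:1]([N:8]=[C:4]=O)[OH:5]>>C=[C:1]=[N:8][C:4](=O)[OH:5]`.

A carbon-oxygen bond forms, a carbon-oxygen bond breaks, a carbon-nitrogen single bond becomes a double bond and a carbon-nitrogen double bond becomes a single bond: this step and the other members of its class, steps that start from one molecule, taken from a public data set and computed anew, share this pattern of bonds. In the steps of one class the same bonds change and the same ones share an atom; the members have at most 9 non-hydrogen atoms.

What is the reactant? It is one open-chain molecule, an enol whose carbon C1 carries three groups: a methylene end through a double bond, the hydroxyl oxygen O5 with its hydrogen, and the nitrogen N8. N8 belongs to an isocyanate group. It is joined by a double bond to C4, and C4 holds a terminal oxygen through another double bond. In the chain, O5 and C4 are separated by C1 and N8.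

Which bonds change, and between which atoms? O5 changes its carbon partner: the new bond O5-C4 forms, and C1-O5 breaks. Along the chain between those two carbons, N8-C4 drops to a single bond, and C1-N8 rises to a double bond.

What shape do the reacting atoms take? At the saddle point C1, N8, C4 and O5 form a ring of four atoms.

What is new in the product? C1 now bears two double bonds, one to the methylene carbon and one to N8, a ketenimine unit. C4 now bears the hydroxyl oxygen O5 beside its terminal oxygen, a carboxyl group on N8.

Measured from the minimum at the reactant end of the path, the two barriers share one level, B3LYP-D3(BJ)/def2-SVP in the gas phase, which also gave geometries and harmonic frequencies; in this class one molecule passes through the saddle point. At absolute zero the vibrations still hold energy, the zero-point energy; its change up to the saddle point corrects the electronic barrier. This step's barrier goes from 52.8 kcal/mol in electronic energy to 50.6 kcal/mol with zero-point energy: by -2.2 kcal/mol. 66 steps counted for the class: a median correction of -2.2 kcal/mol, four in five between -2.8 kcal/mol and -1.3 kcal/mol; this step's correction lies inside that range. To estimate a further step of this class, take 2.2 kcal/mol off its electronic barrier and expect to be within 0.9 kcal/mol, as for at least four in five counted steps. Checked on this step itself: 50.6 kcal/mol from the rule, 50.6 kcal/mol from the calculation, a distance of 0.0 kcal/mol, inside the margin.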